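Notes to self, for when I come back to this step. Start with the drawing: `C[C:6](=[NH:1])[O:3][CH2:8]/[CH:4]=[CH:7]/c1ccc(F)cc1>>C[C:6]([NH:1][C@H:7](c1ccc(F)cc1)[CH:4]=[CH2:8])=[O:3]`.

On the left, C6 carries a methyl group, O3 and a double bond to N1, and N1 bears one hydrogen. O3 is bonded to the methylene carbon C8. C8 is bonded to C4, C4 is double bonded to C7, and C7 carries the para-fluorophenyl group. On the right, N1 is bonded to C7, and C7 holds the para-fluorophenyl group, one hydrogen and C4. C4 and C8 now make the terminal vinyl group, and C6 keeps its methyl group and has a double bond to O3.

So N1-C7 forms and O3-C8 breaks. From the drawing, C6-O3 rises to a double bond, N1-C6 drops to a single bond, C8-C4 rises to a double bond and C4-C7 drops to a single bond. As drawn, from left to right, this step is a [3,3]-sigmatropic rearrangement of an allylic imidate to an amide (the Overman type).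

The saddle point and the minima on both sides were optimised at B3LYP-D3(BJ)/def2-SVP in the gas phase. At the saddle point the reacting atoms N1, C6, O3, C8, C4 and C7 form a ring of six atoms, a chair. Every other level below is a single point on those geometries. Open questions: how high is the barrier at the geometry's own level, what does each other level give on these structures, and how far apart do those numbers lie? Here the level is B3LYP-D3(BJ)/def2-SVP in the gas phase, energies are told in electronic energy and a barrier is measured from the reactant at its lowest located minimum, save where something else is named.

The geometry's own level comes first, and the step has a barrier that comes to 36.9 kcal/mol in electronic energy above the reactant at its lowest located minimum at B3LYP-D3(BJ)/def2-SVP in the gas phase. Now take the levels by their names, one part at a time. Keep the basis set and change the dispersion part of the name, and the single point carries a barrier that comes to 40.5 kcal/mol in electronic energy above the reactant at its lowest located minimum at B3LYP/def2-SVP//B3LYP-D3(BJ)/def2-SVP in the gas phase. Keep the dispersion term and change the basis set, and the calculation has a barrier that comes to 35.8 kcal/mol in electronic energy above the reactant at its lowest located minimum at B3LYP-D3(BJ)/6-31G(d)//B3LYP-D3(BJ)/def2-SVP in the gas phase. One more basis set on the same structures yields a barrier that comes to 35.1 kcal/mol in electronic energy above the reactant at its lowest located minimum at B3LYP-D3(BJ)/def2-TZVP//B3LYP-D3(BJ)/def2-SVP in the gas phase.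

Now the whole step, from the left side of the drawing to the right. In the same order of levels, the step comes with a -14.8 kcal/mol reaction energy in electronic energy between the reactant and the product, each at its lowest located minimum at B3LYP-D3(BJ)/def2-SVP in the gas phase. Next stands a -12.2 kcal/mol reaction energy in electronic energy between the reactant and the product, each at its lowest located minimum at B3LYP/def2-SVP//B3LYP-D3(BJ)/def2-SVP in the gas phase. Then there is a -12.9 kcal/mol reaction energy in electronic energy between the reactant and the product, each at its lowest located minimum at B3LYP-D3(BJ)/6-31G(d)//B3LYP-D3(BJ)/def2-SVP in the gas phase. The last entry is a -12.9 kcal/mol reaction energy in electronic energy between the reactant and the product, each at its lowest located minimum at B3LYP-D3(BJ)/def2-TZVP//B3LYP-D3(BJ)/def2-SVP in the gas phase.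

What remains is the size of each shift against the geometry's own level, taken in the same order. The dispersion term has its own line: at B3LYP-D3(BJ)/def2-SVP, in electronic energy, the D3(BJ) dispersion term lowers the barrier, counted from the reactant at its lowest located minimum, by 3.6 kcal/mol. On to the basis sets, where in the calculation, going from B3LYP-D3(BJ)/def2-SVP to B3LYP-D3(BJ)/6-31G(d)//B3LYP-D3(BJ)/def2-SVP, in electronic energy in the gas phase, lowers the barrier, counted from the reactant at its lowest located minimum, by 1.1 kcal/mol. For the last basis set, going from B3LYP-D3(BJ)/def2-SVP to B3LYP-D3(BJ)/def2-TZVP//B3LYP-D3(BJ)/def2-SVP, in electronic energy in the gas phase, lowers the barrier, counted from the reactant at its lowest located minimum, by 1.8 kcal/mol.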